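We begin with what stays put on both sides of the step: the methyl ester, the chlorinated aryl ring, the fused heterocycle hanging from that ring through a nitrogen, and every methyl group on the carbene ring ride through untouched. Here is the step on the board: `[Pd:6]([Cl:1])([C@H:5](C(OC)=O)[CH2:4]c1c(-n2nc(C)c3c([nH]c(C)nc23)=O)c(Cl)cc(c1)Cl)<-[C:3]1N(C)C(C)=C(C)N1C>>[PdH:6]<-1(<-[C:3]2N(C(=C(C)N2C)C)C)(<-[CH:4](c2cc(cc(c2-n2c3nc([nH]c(c3c(n2)C)=O)C)Cl)Cl)=[CH:5]1C(=O)OC)[Cl:1]`. The step is the loss of a beta hydrogen from a palladium alkyl to the metal. Let us read what sits on the metal. The ligands of Pd6 at the start include a tetramethyl imidazolylidene carbene and chloride. Palladium holds C5, which carries the ester, and the neighbouring C4 carries the aryl ring and H4. Both energies and geometries come from OrbMol v2, a neural network potential. We mark the atoms that move. By the drawing, Pd6-H4 forms, and C4-H4 breaks; C4 joins Pd6 as part of the bound alkene. What does the drawing hide about H4 before the step begins? The drawing omits it, but at the start H4 and C4 are already held by Pd6, an agostic contact. How do the groups stand around the metal on each side? At the start C5 stands across Pd6 from C3, at the end the former H4 from Cl1, and no rearranged form was examined. And how do the ester and the aryl ring face each other across the new alkene? At the end the two groups on the bound alkene stand on opposite sides of the double bond. Now we walk the shape along the path, following H4 first. At the start C4-H4 is 1.19 Å, at the saddle point 1.66 Å. Pd6-H4 goes from 1.57 Å at the saddle to 1.53 Å at the end. Next we follow the carbon framework as the alkene takes form. At the start Pd6-C4 is 2.32 Å, at the transition state 2.23 Å. At the transition state Pd6-C5 measures 2.13 Å; it is 2.04 Å at the start and 2.22 Å at the end. C5-C4 passes from 1.49 Å through 1.41 Å at the transition state to 1.37 Å. Then we check the atoms that stay bonded to the metal throughout. Pd6-Cl1 is 2.33 Å at the start, 2.38 Å at the saddle and 2.43 Å at the end. Pd6-C3 is 2.09 Å at the start, 2.04 Å at the saddle point and 2.00 Å at the end. We turn to the energies and first settle how we count them. OrbMol v2 approximates ωB97M-V/def2-TZVPD, and a small network trained at that level on like steps corrected the electronic energies. Electronic energies include no zero-point energy, and a hydrogen moves in this step. The measure is gas-phase electronic energy, from the starting form, unless said otherwise. On the board we write a climb of 3.6 kcal/mol in electronic energy to the saddle point. The barrier belongs to one starting conformer. Beside it we put 2.6 kcal/mol as the free energy of activation at 298 K and one atmosphere (Grimme's treatment of low modes). Thermal terms stem from the potential without the correction. We finish at the far side of the step. The end lies at 0.2 kcal/mol in electronic energy against the start, which counts as level. The free energy of the step at 298 K comes to -0.2 kcal/mol. Only this step of the cycle was computed.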